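Take the step as drawn: `C[C:4](=[O:8])[C@H:2](c1ccccn1)[SiH3:1]>>C/[C:4]([O:8][SiH3:1])=[CH:2]\c1ccccn1`. Now do your bookkeeping for the bonds. Si1-O8 forms and Si1-C2 breaks. Read along the chain of atoms and you see what that asks for: Si1 is bonded to C2, C2 is bonded to C4, and C4 carries O8 as a carbonyl oxygen, so the silicon has to get from one end of that chain to the other. What happens to the bonds in between? Compare the two drawings. C2-C4 rises to a double bond and C4-O8 drops to a single bond. The methyl group stays on C4, and the pyridine ring and one hydrogen stay on C2. The step drawn here, read from left to right, is a 1,3-shift of a silyl group from carbon to oxygen.

Where does the calculation come in? The saddle point and the minima on both sides were optimised at B3LYP-D3(BJ)/def2-SVP, and every other level you meet in this case is a single point on those geometries. Three questions are open. How high is the saddle point above the reactant? How far does that figure differ from level to level? And where does the product lie against the reactant at each of them? The setting, unless another is named: electronic energy, B3LYP-D3(BJ)/def2-SVP, the gas phase; a barrier is measured from the reactant at its lowest located minimum.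

Which level do you take up next? Start with the one that keeps the functional and changes the basis set. With B3LYP-D3(BJ)/def2-SVP as the reference, B3LYP-D3(BJ)/def2-TZVP//B3LYP-D3(BJ)/def2-SVP gives a barrier, counted from the reactant at its lowest located minimum, that is 1.5 kcal/mol lower, in electronic energy in the gas phase. Now change the functional and the basis set at once. What does that do? With B3LYP-D3(BJ)/def2-SVP as the reference, M06-2X/6-311+G(d,p)//B3LYP-D3(BJ)/def2-SVP gives a barrier, counted from the reactant at its lowest located minimum, that is 1.9 kcal/mol higher, in electronic energy in the gas phase. There is one further functional, on the basis set of the previous level. And there? With B3LYP-D3(BJ)/def2-SVP as the reference, ωB97X-D/6-311+G(d,p)//B3LYP-D3(BJ)/def2-SVP gives a barrier, counted from the reactant at its lowest located minimum, that is 3.2 kcal/mol higher, in electronic energy in the gas phase.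

You have the shifts, so what are the barriers themselves? Take them in the same order of levels, beginning with the level of the geometry. With the saddle point and the minima on both sides kept as optimised at B3LYP-D3(BJ)/def2-SVP, the barrier in electronic energy above the reactant at its lowest located minimum in the gas phase comes to 25.6 kcal/mol at B3LYP-D3(BJ)/def2-SVP, 24.1 kcal/mol at B3LYP-D3(BJ)/def2-TZVP, 27.5 kcal/mol at M06-2X/6-311+G(d,p) and 28.8 kcal/mol at ωB97X-D/6-311+G(d,p).

Now turn to the product, and keep that order once again. You begin with a reaction energy between the reactant and the product, each at its lowest located minimum, in electronic energy at B3LYP-D3(BJ)/def2-SVP in the gas phase that comes to -9.3 kcal/mol. Next comes a reaction energy between the reactant and the product, each at its lowest located minimum, in electronic energy at B3LYP-D3(BJ)/def2-TZVP//B3LYP-D3(BJ)/def2-SVP in the gas phase that comes to -11.3 kcal/mol. After that you have a reaction energy between the reactant and the product, each at its lowest located minimum, in electronic energy at M06-2X/6-311+G(d,p)//B3LYP-D3(BJ)/def2-SVP in the gas phase that comes to -7.5 kcal/mol. The final entry is a reaction energy between the reactant and the product, each at its lowest located minimum, in electronic energy at ωB97X-D/6-311+G(d,p)//B3LYP-D3(BJ)/def2-SVP in the gas phase that comes to -3.7 kcal/mol.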